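The bond to be made in `C/[C:1]([C:7](=[O:2])[OH:8])=[C:3](\N)O>>C[C:1](=[C:7]=[O:2])[C:3](N)(O)[OH:8]` is C3-O8, which forms. The bond to be broken is C7-O8, which breaks. What changes in this step is this: a carbon-oxygen bond forms, a carbon-oxygen bond breaks, a carbon-carbon single bond becomes a double bond and a carbon-carbon double bond becomes a single bond; the class of this step holds steps that start from one molecule, taken from two public data sets and computed anew, that share one pattern of such changes with it. The sorting looks at the changing bonds and at which of them share an atom, at nothing beyond in the molecule; the members hold up to 10 non-hydrogen atoms. The reactant is an open-chain carboxylic acid in which the carboxyl carbon C7 stands on C1, one end of the C3-C1 double bond. C1 also bears a methyl group. C3, the other end, bears an amino group and a hydroxyl group, and C7 bears the doubly bonded O2 and the hydroxyl oxygen O8. The two carbon-oxygen bonds that change share O8, which passes from C7 to C3. C3-C1 drops to a single bond, and C7-C1 rises to a double bond. Four of the five labelled atoms, C1, C3, C7 and O8, form a ring at the saddle point, and O2 lies outside it. The product `C[C:1](=[C:7]=[O:2])[C:3](N)(O)[OH:8]` is a ketene: C7 now stands between C1 and O2 with a double bond to each, and C3 has become a saturated carbon bearing the amino group and two hydroxyl groups, O8 among them. The geometries come from B3LYP-D3(BJ)/def2-SVP; the barriers, electronic energies in the gas phase, count from the minimum at the reactant end of the path. 55.9 kcal/mol at B3LYP/def2-SVP, 56.0 kcal/mol at B3LYP-D3(BJ)/def2-SVP: this step's barrier moves by +0.1 kcal/mol between the two. Eight of ten of the 302 steps of its class computed alike show a move between -1.1 kcal/mol and +0.2 kcal/mol, with a median of -0.4 kcal/mol: this step lies inside that span. In the median the class hardly moves, by -0.4 kcal/mol: what matters is the allowance; for a next step of this class computed alike, add the class's median to its barrier at B3LYP/def2-SVP and allow 0.7 kcal/mol either way for the barrier at B3LYP-D3(BJ)/def2-SVP: eight of ten or more of the counted steps lay inside. On this step itself the barrier at B3LYP/def2-SVP lies 0.1 kcal/mol from the one at B3LYP-D3(BJ)/def2-SVP; the median added brings it to 55.5 kcal/mol, 0.5 kcal/mol away: within the allowance; here the barrier at B3LYP/def2-SVP taken as it is lies nearer than the sum. This step is one of the 302 steps counted.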